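`O=c1o[cH:1][cH:9][cH:2][cH:6]1.COC(=O)[C:8](CO)=[CH2:3]`

Groups off the drawing: in the pyrone, C1 carries the ring oxygen and C6 sits next to the lactone carbonyl carbon, while in the alkene, C8 carries a methyl ester and a hydroxymethyl group and C3 is a bare methylene end: `O=c1o[cH:1][cH:9][cH:2][cH:6]1.COC(=O)[C:8](CO)=[CH2:3]>>COC(=O)[C@@:8]1(CO)[C@H:1]2OC(=O)[C@H:6]([CH:2]=[CH:9]2)[CH2:3]1`. As drawn, from left to right, this step is a Diels-Alder reaction of a 2-pyrone with an alkene.

The pyrone is a six-membered lactone. Going round from the ring oxygen, the ring runs through C1, C9, C2 and C6 to the carbonyl carbon, and each of those four carbons has one hydrogen. The diene part is drawn with double bonds at C9-C1 and C6-C2, joined by the single bond C2-C9, which leaves C1 and C6 as its two ends. The alkene has one double bond, C3-C8, with both hydrogens on C3 and both substituents on C8.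

C6-C3 forms and C1-C8 forms: two new carbon-carbon bonds. The oxygen-bearing end of the diene pairs with the substituted alkene carbon, and the end beside the carbonyl pairs with the methylene. C3-C8 drops to a single bond, C9-C1 drops to a single bond, C6-C2 drops to a single bond, and C2-C9 rises to a double bond.

New in the product is a six-membered carbocycle, with the lactone's oxygen and carbonyl carbon now a bridge between C1 and C6. C1 now bears C8 beside its oxygen and hydrogen, C6 bears C3 beside its carbonyl carbon and hydrogen, and C8 is a quaternary carbon.

The two barriers are taken from the separated molecules; one level serves throughout, B3LYP-D3(BJ)/def2-SVP, for geometries and harmonic frequencies too; free energies are for ideal gases at 1 atm each, 298.15 K; in this class two molecules meet at the saddle point. To reach a free energy of activation the electronic barrier is corrected for zero-point energy, for thermal enthalpy and, through minus the temperature times its change, for entropy. A correction of +15.5 kcal/mol leads from this step's barrier of 8.8 kcal/mol in electronic energy to 24.3 kcal/mol in free energy. +14.8 kcal/mol is the entropy term by itself: where two molecules moved and turned freely, one unit does so at the saddle point, and the rest has become vibration. Counted over 180 of the class's steps, the correction has a median of +15.5 kcal/mol; the middle four fifths reach from +14.8 kcal/mol to +16.3 kcal/mol; the step told here lies inside that range. A margin of 0.8 kcal/mol around the electronic barrier plus 15.5 kcal/mol took in at least four in five of these steps: keep it for a further step. On this step the rule predicts 24.3 kcal/mol, the calculation finds 24.3 kcal/mol, 0.0 kcal/mol away, inside the margin.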